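`C[O:1][c:9]1ccc[cH:2][c:6]1-[c:5]1[cH:7]nc(OCCCc2ccccc2)[n:10]1[CH3:3]`
`CC(C)N1C(=O)CC(C)(C)c2c[c:19]([CH3:13])[c:16](-[c:17]3[cH:12]c(CCC(=O)O)cc[c:15]3[O:18]C)[cH:14]c21`

The bond C6-C5 is the part that turns in `C[O:1][c:9]1ccc[cH:2][c:6]1-[c:5]1[cH:7]nc(OCCCc2ccccc2)[n:10]1[CH3:3]`, case A, and the bond C17-C16 is the part that turns in `CC(C)N1C(=O)CC(C)(C)c2c[c:19]([CH3:13])[c:16](-[c:17]3[cH:12]c(CCC(=O)O)cc[c:15]3[O:18]C)[cH:14]c21`, case B. The step, each time, is a rotation around the bond between two aromatic rings, through the plane. Start and end are drawn alike, and every bond stays in place throughout the turn. One end of each axis is a benzene ring with a methoxy group on it. The source of structures and energies is a neural network potential, OrbMol v2. Of the four atoms beside the axis of case A, C2 bears a hydrogen, C9 bears a methoxy group, C7 bears a hydrogen and N10 bears a methyl group. Next to the axis of case B, C19 bears a methyl group, C14 bears a hydrogen, C15 bears a methoxy group and C12 bears a hydrogen. The two lists name the same groups, and the difference at the axis lies in the partner ring: in case A it is a five-membered imidazole ring with its methyl group on nitrogen, and in case B it is a six-membered carbon ring with its methyl group on carbon. Away from the axis, case A carries a phenylpropoxy group on the imidazole carbon between the ring nitrogens, while case B carries a carboxylic acid side chain on the methoxy-bearing ring and, on its partner ring, a fused six-membered amide ring with an isopropyl group on nitrogen. The molecules differ in more than the groups next to the axis. On the methoxy edge of each molecule the contact to follow runs from oxygen to a ring hydrogen, and on the opposite edge it runs between hydrogens. Going through the plane brings C9 of case A past C7 and C2 past N10. The twist of one ring against the other of case A goes from about 45° at the outset to 1° at the top and to about 40° at the finish. At the top the dihedral angle C9-C6-C5-N10 of case A comes to -177°. O1 is the methoxy oxygen on C9, and H7 sits on C7. At the top, where C9 of case A meets C7, O1···H7 is down to 2.18 Å. H2 sits on C2, and H3 belongs to the methyl group on N10. Where C2 of case A passes N10, H2···H3 closes to 2.02 Å at the top. C6-C5 of case A is 1.47 Å at all three points. The angle C6-C5-N10 of case A reads 125° at the top, against 123° at the outset and 123° at the finish. The potential was trained to match ωB97M-V in def2-TZVPD. At the top C15 of case B faces C14 and C12 faces C19. At the outset the angle between the two ring planes of case B is about 60°, at the top 1°, at the finish about 65°. At the top the torsion angle C15-C17-C16-C19 of case B comes to -179°. O18 is the methoxy oxygen on C15, and H14 sits on C14. Where C15 of case B passes C14, O18···H14 closes to 1.88 Å at the top. H12 sits on C12, and H13 belongs to the methyl group on C19. On the edge where C12 of case B faces C19, the closest contact at the top is H12···H13 at 1.91 Å. Each molecule has a single computed saddle point here, and more may exist. At the outset the angle C15-C17-C16 of case B is 121°, at the top 125°, at the finish 121°. C17-C16 of case B is 1.49 Å at the outset, 1.51 Å at the top and 1.49 Å at the finish. The measure is gas-phase electronic energy, from the starting minimum. The calculation gives a climb of 4.2 kcal/mol to the saddle point for case A and a saddle point 12.7 kcal/mol above the start for case B. A single starting conformer stands behind each barrier. The end minus the start of case A comes to 0.5 kcal/mol, and the two count as level. The end minus the start of case B is 0.3 kcal/mol, too little to call one the lower. The barrier of case B is 8.5 kcal/mol higher than that of case A.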